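How high is the barrier for this step, and what do I allow for on the next one of its kind?

Start with the groups on the reacting atoms in `C[Si](C)(C)C[C@H:7]1[CH2:4][CH2:8][C:5]1=O>>C[Si](C)(C)C[CH:7]=[CH2:4].O=[C:5]=[CH2:8]`: C5 carries the carbonyl oxygen, C7 carries one hydrogen and a trimethylsilylmethyl group, and C4 and C8 are both methylene carbons. The step drawn here, read from left to right, is a [2+2] cycloreversion of a cyclobutanone to a ketene and an alkene. The reactant has a ring of four carbons, linked in the order C7, C4, C8, C5 and back to C7. The silicon atom stands one carbon away from the ring, joined to the methylene on C7 and to three methyl groups. Two ring bonds on opposite sides of the ring break: C8-C4 breaks and C7-C5 breaks. What is new is two double bonds. C4-C7 rises to a double bond, which gives the alkene, with C4 now a methylene end and C7 bearing its hydrogen and the trimethylsilylmethyl group. C8-C5 rises to a double bond, which gives the ketene, with C5 now doubly bonded to both oxygen and C8.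

Electronic energies in the gas phase, barriers from the reactant at its lowest located minimum; both levels on geometries from B3LYP-D3(BJ)/def2-SVP. This step's barrier reads 54.0 kcal/mol at M06-2X/def2-TZVP and 56.2 kcal/mol at ωB97M-V/def2-TZVP, a move by +2.2 kcal/mol. Its class, 44 steps computed alike, has a median of +2.2 kcal/mol for that change, with eight of ten from +1.9 kcal/mol to +3.2 kcal/mol: this step lies inside that span. What to allow for on a next step of this class computed alike: 1.0 kcal/mol around the barrier at M06-2X/def2-TZVP with the class's median added, as in eight of ten or more of these steps. Left as it stands, this step's 54.0 kcal/mol at M06-2X/def2-TZVP lies 2.2 kcal/mol from its barrier at ωB97M-V/def2-TZVP; once the median is added the distance is 0.0 kcal/mol (the sum: 56.2 kcal/mol): within the allowance. This step is itself among the 44 steps counted.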